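`[c:1]12[n:4]ccc(c2c[n:7][n:8]1-[c:3]1[c:6](cc(c[cH:2]1)F)Cl)-c1cnccc1C`
`Clc1[cH:14][c:15](-[n:17]2[c:9]3c(c(C)[n:12]2)C(=O)CC([CH2:11]3)(C)C)[c:16]([Cl:10])cc1`

The part that moves is one single bond from a ring nitrogen to a benzene carbon: N8-C3 in `[c:1]12[n:4]ccc(c2c[n:7][n:8]1-[c:3]1[c:6](cc(c[cH:2]1)F)Cl)-c1cnccc1C`, compound P, and N17-C15 in `Clc1[cH:14][c:15](-[n:17]2[c:9]3c(c(C)[n:12]2)C(=O)CC([CH2:11]3)(C)C)[c:16]([Cl:10])cc1`, compound Q. The step, each time, is the passage of two linked aromatic rings through one plane. In both drawings the axis leaves a five-membered ring that holds two bonded nitrogens, fused along one edge to a six-membered ring, and it enters a benzene ring that carries chlorine on one flank and hydrogen on the other. N7 and N12 play the same part in the two drawings, as do C6 and C16, and C2 and C14. Geometries and energies come from a neural network potential, OrbMol v2. The difference at the axis lies one bond out from the fused atom: C1 of compound P is bonded to N4, a ring nitrogen, whereas C9 of compound Q is bonded to a ring carbon that carries H11.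

Take compound P first. Of the four atoms beside the axis of compound P, C6 bears a chlorine, C2 bears a hydrogen, C1 belongs to a fused ring and N7 is bare. Beyond these atoms, a fluorine sits on the benzene ring opposite C3, and the pyridine ring that holds N4 carries a second pyridine ring with a methyl group. At the saddle point C1 of compound P faces C2 and N7 faces C6. The twist of one ring against the other of compound P is about 75° before the turn, 0° at the transition state and about 75° after the turn. At the saddle point, where C1 of compound P meets C2, N4···H2 is down to 2.10 Å. N4 sits one bond from C1 and H2 one bond from C2, which puts those two atoms on the same edge. Barriers count from the starting form, in gas-phase electronic energy. The turn passes over a saddle point 6.5 kcal/mol above the start for compound P. Each barrier comes from one starting conformer only. End minus start of compound P comes to 0.2 kcal/mol, and the two count as level. The potential imitates ωB97M-V in def2-TZVPD.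

Now compound Q, on the same frame. Of the four atoms beside the axis of compound Q, N12 is bare, C9 belongs to a fused ring, C14 bears a hydrogen and C16 bears a chlorine. The benzene ring holds its second chlorine on the carbon next to C14, the six-membered ring fused at C9 holds a ketone and a carbon with two methyl groups, and a methyl group sits on the pyrazole carbon next to N12. In the flat form of compound Q C9 lines up with C14, and N12 with C16. The angle between the two ring planes of compound Q goes from about 70° before the turn to 7° in the transition structure and to about 60° after the turn. The torsion C9-N17-C15-C16 of compound Q is 171° in the transition state. On the edge where C9 of compound Q faces C14, the closest contact at the transition state is H11···H14 at 1.81 Å. Where N12 of compound Q passes C16, N12···Cl10 closes to 2.82 Å at the transition state. N17-C15 of compound Q stays at 1.42 Å throughout. This turn carries a 12.0 kcal/mol barrier for compound Q. Each molecule has one located transition state here, and more may exist. End minus start of compound Q is 0.1 kcal/mol, too little to call one the lower. The barrier of compound Q is 5.5 kcal/mol higher than that of compound P. Set the two fused edges side by side: in compound P a ring nitrogen meets a hydrogen there, and in compound Q a hydrogen on a ring carbon meets a hydrogen there, while the frames part as well, with fluorine against a second chlorine and a pyridine against a ketone ring. These molecules differ in more than the groups beside the axis.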